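In `C[C:1]([CH-:6][N+:4](c1ccncc1)=[CH2:2])=[C:3](C)[CH3:9]>>C/[C:1](=[CH:6]/[N:4](c1ccncc1)[CH3:2])[C:3](C)=[CH2:9]`, the bonds that have to be made and broken are H9-C2, which forms, and H9-C9, which breaks. As drawn, from left to right, this step is a [1,6] shift of hydrogen from a methyl group, cis to the dipole on the far carbon of the vinyl group, to the methylene end of a vinyl azomethine ylide, giving an N-methyl-1-aminodiene. The reactant carries a formal positive charge on N4 and a formal negative charge on C6. N4 is double-bonded to the methylene carbon C2 and singly bonded to C6, and it bears a pyridine ring through the ring carbon para to the ring nitrogen. C6 bears one hydrogen and is joined to C1, which carries a methyl group and is double-bonded to C3. C3 carries two methyl groups, and one of them, with C9 as its carbon, holds H9. C2 bears two hydrogens in the reactant, and H9 becomes its third. In the neutral product, C2 is the carbon of a methyl group on N4, and C9 is a methylene end. C9-C3 rises to a double bond and C1-C6 rises to a double bond, while C3-C1 drops to a single bond and N4-C2 drops to a single bond. Electronic energies in the gas phase, barriers from the reactant at its lowest located minimum; both levels on geometries from B3LYP-D3(BJ)/def2-SVP. This step's barrier is 1.8 kcal/mol at B3LYP-D3(BJ)/def2-SVP and 3.5 kcal/mol at B3LYP-D3(BJ)/def2-TZVP: it moves by +1.7 kcal/mol. Computed alike, 127 steps of its class show a median move of +2.2 kcal/mol; eight of ten are found in the span from +1.8 kcal/mol to +2.5 kcal/mol: this step lies under the lower end of that span. Take what B3LYP-D3(BJ)/def2-SVP gives for the barrier of a next step computed alike, add the class's median, and the result estimates the B3LYP-D3(BJ)/def2-TZVP barrier within an allowance of 0.4 kcal/mol: among the steps counted the allowance covered eight of ten or more. Left as it stands, this step's 1.8 kcal/mol at B3LYP-D3(BJ)/def2-SVP lies 1.7 kcal/mol from its barrier at B3LYP-D3(BJ)/def2-TZVP; the class's median added gives a sum of 4.0 kcal/mol, 0.5 kcal/mol away: outside the allowance. This step is itself among the 127 steps counted.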